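The drawn reaction has the substrate and the water on its left side: `C1[C@@H](CC(=O)C2=C1OC(N)=C(C#N)[C@H]2c1cn(c(=O)[nH:9][c:1]1=[O:8])[C@H]1C[C@@H]([C@@H](COC(=O)C)O1)OC(C)=O)c1ccccc1.[OH2:6]>>C(C)(=O)OC[C@H]1O[C@H](C[C@@H]1OC(=O)C)n1cc([c:1]([n:9]c1=O)[OH:8])[C@@H]1C(C#N)=C(OC2=C1C(=O)C[C@@H](c1ccccc1)C2)N.[OH2:6]`

Reading the labels, C1 carries O8 as a carbonyl oxygen and is bonded to N9, which bears H9. The water holds H6 on O6. On the right, O8 carries the former H6, O6 carries the former H9, and N9 bears no hydrogen. So O8-H6 and H9-O6 form, while N9-H9 and H6-O6 break. The substrate's ring of six atoms has two nitrogens and a second carbonyl group. One ring carbon carries a fused bicyclic group with a cyano group, and the other nitrogen carries a five-membered oxygen ring with two acetate ester groups.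

In kind, the step is a proton shift from a nitrogen to the oxygen of the carbonyl group beside it, with water carrying the proton.

The forecaster had the drawings, the bonds that change, the method and the questions, but no number.

What barrier would a reader of these structures expect? The forecaster reasoned that a cyclic arrangement of N9, H9, O6, H6, O8 and C1 would spare the step a direct shift, and that both transfers would share one saddle point. It reasoned that the step would be uphill because the strong carbonyl would be lost, and that the saddle point would lie late. The forecaster judged that the barrier would have to exceed this cost. The forecaster expected the substituent on the neighbouring ring carbon and the sugar to change the electronics little. The second carbonyl should keep N9 fairly acidic. The forecaster reasoned that the loss of zero-point energy in two stretching modes would lower the electronic barrier, and that the tight ring would keep the entropy change small.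

How far would the protons have moved at the transition state? The forecaster thought the carbonyl oxygen would be the basic site and the nitrogen-hydrogen bond the acidic one. It reasoned that the proton moving onto O8 should be well advanced because the new oxygen-hydrogen bond would be strong and the saddle point product-like. H9 should be roughly shared between N9 and O6, and the new bond to water should be somewhat longer.

How high is the step? Barriers are counted from the complex of both partners, as gas-phase free energy (Grimme's treatment of low modes, at 298 K and 1 atm). The energies and coordinates were computed with OrbMol v2, a neural network potential. The potential was built to copy ωB97M-V with def2-TZVPD. Electronic energies were corrected by a small network trained on related steps at the potential's target DFT level. The reaction itself carries a 10.9 kcal/mol reaction energy, from start to end of the path, with the products together as one complex. The climb comes out as a barrier of 18.3 kcal/mol. The blind forecast of 19.0 kcal/mol for the barrier lies 0.7 kcal/mol over the calculated value. The barrier is counted from one arrangement and conformer of the partners, and a lower one may exist.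

How much bonding does the saddle point hold? Wiberg bond orders were taken from GFN2-xTB. Of the bonds that break, the saddle point has N9-H9 with a bond order of 0.41 in the transition structure and H6-O6 with a bond order of 0.39. Of the bonds that form, it has O8-H6 with a bond order of 0.45 and H9-O6 with a bond order of 0.47. Between the heavy atoms of the substrate, the calculation returns C1-N9 with a bond order of 1.33 and C1-O8 with a bond order of 1.34.

And the lengths? In the reactant the optimised structure shows an N9-H9 distance of 1.02 Å at the start of the path and H6-O6 measuring 0.98 Å at the path's start. The saddle point shows N9-H9 of length 1.28 Å at the saddle point and H6-O6 measuring 1.25 Å in the transition state. The product has O8-H6 measuring 0.99 Å at the product end of the path and H9-O6 measuring 0.98 Å in the path's last minimum.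

On the carbonyl side, the saddle point has O8-H6 of length 1.18 Å at the saddle point. The forecast of 1.15 Å for O8-H6 is 0.03 Å shorter than the calculated value.

On the water side, the computed saddle point has H9-O6 measuring 1.22 Å at the transition state. The guess of 1.25 Å for H9-O6 is 0.03 Å longer than the calculated value. The correction enters the electronic energy only, and the thermal terms are the potential's own.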